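The ring of reacting atoms at the saddle point has six members, and I read them off the reaction: `C=C[C:6]([CH:5]=[CH2:1])=[O:8].CC(C)O[CH:9]=[CH2:7]>>C=C[C:6]1=[CH:5][CH2:1][CH2:7][C@H:9](OC(C)C)[O:8]1`. They are O8, C6, C5, C1, C7 and C9. As drawn, from left to right, this step is a hetero-Diels-Alder reaction of a heterodiene with an alkene.

I go through the structures now. The enone part of `C=C[C:6](=[O:8])[CH:5]=[CH2:1]` supplies O8, C6, C5 and C1. C6 keeps its second vinyl group through the step, outside the new ring. The alkene `[CH2:7]=[CH:9]OC(C)C` supplies C7 and C9, and C9 carries the isopropoxy group. I pair the ends. C1 meets C7, and C1-C7 forms. O8 meets C9, and O8-C9 forms. That makes two new bonds, so a six-membered ring closes in the drawn product, with oxygen in it. Now the old bonds. C6-O8 drops to a single bond. C1-C5 drops to a single bond. C7-C9 drops to a single bond. C5-C6 rises to a double bond. I have the bonds settled.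

The saddle point here is the exo one, with isopropoxy as the reference group. It and the minima on both sides were optimised at B3LYP-D3(BJ)/def2-SVP in the gas phase. Every other level is a single point on those geometries. So I have three questions. How high is the barrier at the geometry's own level? What do the two other levels give? How far does each stand from the geometry's own number?

Here the level is B3LYP-D3(BJ)/def2-SVP in the gas phase, energies are told in electronic energy and a barrier is measured from the separated molecules, save where something else is named. The calculation puts the saddle point at a 7.0 kcal/mol barrier at B3LYP-D3(BJ)/def2-SVP in the gas phase, in electronic energy, above the separated molecules. I move to the next single point, which brings a 13.4 kcal/mol barrier at B3LYP/def2-SVP//B3LYP-D3(BJ)/def2-SVP in the gas phase, in electronic energy, above the separated molecules. The remaining single point brings a 13.0 kcal/mol barrier at M06-2X/6-311+G(d,p)//B3LYP-D3(BJ)/def2-SVP in the gas phase, in electronic energy, above the separated molecules.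

Now the other end of the path, the ring `C=CC1=CCC[C@H](OC(C)C)O1`. For this product, the optimised structures give a -38.3 kcal/mol reaction energy at B3LYP-D3(BJ)/def2-SVP in the gas phase, in electronic energy, between the separate, relaxed molecules of the two sides. Next I write down a -32.0 kcal/mol reaction energy at B3LYP/def2-SVP//B3LYP-D3(BJ)/def2-SVP in the gas phase, in electronic energy, between the separate, relaxed molecules of the two sides. The third entry is a -38.6 kcal/mol reaction energy at M06-2X/6-311+G(d,p)//B3LYP-D3(BJ)/def2-SVP in the gas phase, in electronic energy, between the separate, relaxed molecules of the two sides.

That leaves my last question, and I keep the same order of levels. Set against B3LYP-D3(BJ)/def2-SVP, B3LYP/def2-SVP//B3LYP-D3(BJ)/def2-SVP raises the barrier, counted from the separated molecules, by 6.4 kcal/mol; both barriers are in electronic energy in the gas phase. Set against B3LYP-D3(BJ)/def2-SVP, M06-2X/6-311+G(d,p)//B3LYP-D3(BJ)/def2-SVP raises the barrier, counted from the separated molecules, by 6.0 kcal/mol; both barriers are in electronic energy in the gas phase.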